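A: What has to happen to the atoms in `CC(=O)c1cccc(-[c:9]2[n:2][s:8][c:1](=O)[o:3]2)c1>>CC(=O)c1cccc([C:9]#[N+:2][S-:8])c1.O=[C:1]=[O:3]`, and how high is the barrier on the way?

B: Two bonds have to break, C9-O3 and S8-C1, and no new bond forms between atoms that were apart. Both of these bonds belong to the ring of the reactant, so start there. As drawn, that ring has five members: going round it you meet C9, N2, S8, C1 and O3, and then C9 again. C9 carries an aryl ring, which has an acetyl group in the meta position. C1 carries an oxygen outside the ring as a carbonyl group.

Now cut the ring at the two bonds named. Two fragments are left. One holds C1, O3 and the carbonyl oxygen, and it leaves as carbon dioxide, `O=[C:1]=[O:3]`. C1-O3 rises to a double bond, and C1 then has a double bond to each of its two oxygens. The other fragment is `CC(=O)c1cccc([C:9]#[N+:2][S-:8])c1`, a chain of C9, N2 and S8 on the aryl ring. In the reactant C9-N2 is drawn as a double bond; in this product it is drawn as a triple bond, with a formal positive charge on N2 and a formal negative charge on S8.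

Follow the atoms one at a time. C9 has three neighbours in the reactant, namely its aryl ring carbon, N2 and O3, and two in the product. S8 has N2 and C1 as neighbours, and then N2 alone. O3 stands between C1 and C9, and then it is a terminal oxygen on C1. N2 is the one ring atom with the same two neighbours on both sides, C9 and S8. The acetyl group and the aryl ring bear no labels and appear unchanged in the reactant and the product.

That settles the bonds, and the height of the climb comes next.

No structure was relaxed in a solvent: each number there rests on single points at the gas-phase geometries and is set against the gas phase; energies are electronic, at B3LYP-D3(BJ)/def2-SVP, the barrier counted from the minimum at the reactant end of the path; 0.5 kcal/mol or less counts as about the same. The calculation finds a barrier of 33.9 kcal/mol in the gas phase for this step. In acetonitrile the conductor-like model lowers the barrier by 0.7 kcal/mol and SMD lowers it by 1.2 kcal/mol. In toluene the conductor-like model lowers the barrier by 0.3 kcal/mol and SMD lowers it by 0.8 kcal/mol: the first counts as about the same as in the gas phase. Acetonitrile and toluene leave the barrier about where the other does, 0.4 kcal/mol apart, both in the conductor-like model. The charges are IAO charges. The labelled atoms are C9, N2, S8, C1 and O3, the ring atoms as drawn, and at them C9-O3 and S8-C1 break and C9-N2 and C1-O3 gain bond order. The labelled atoms bear 0.21 e less charge, whatever its sign, at the transition state than at the reactant end of the path. In every 100 steps computed alike whose labelled atoms bear over 0.10 e less charge, signs aside, at the transition state, acetonitrile in the conductor-like model lowers the barrier in 31, raises it in 34 and leaves it about the same in 35: this step belongs to the 31 with the lower barrier; in SMD acetonitrile lowers this step's barrier. On the same geometries the more reliable ωB97M-V/def2-TZVP gives this step a gas-phase barrier of 41.6 kcal/mol.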